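`C[C@@H:9](C1OCCO1)[C:4](=O)[CH:5]=[N+:7]=[N-:8]>>C[C@@H:9](C1OCCO1)[CH:5]=[C:4]=O.[N:7]#[N:8]`

`C[C@H:9](Br)[C:4](=[O:1])[CH:5]=[N+:7]=[N-:8]>>C[C@H:9](Br)[CH:5]=[C:4]=[O:1].[N:7]#[N:8]`

Each of the two reactions drawn here, read from left to right, is a Wolff rearrangement.

In the 1,3-dioxolan-2-yl member and the bromo member alike, the starting molecule is an open-chain diazo ketone. Its carbonyl carbon, C4, is bonded on one side to C5, the diazo carbon, which carries one hydrogen and the nitrogen pair N7 and N8. On the other side, C4 is bonded to C9, a carbon bearing a methyl group and one hydrogen. The same three drawn bond changes occur in each member: the C5-N7 bond breaks, the C9-C4 bond breaks, and a new C9-C5 bond forms. The C4-C5 bond rises to a double bond, and the N7-N8 bond becomes a triple bond. Each member gives two products: molecular nitrogen, made up of N7 and N8, and a ketene in which C5 bears C9 and C4 is the central carbon of the two cumulated double bonds. The one group that is changed sits directly on C9, an atom that loses one bond and gains another. The 1,3-dioxolan-2-yl member has a saturated five-membered ring there, made of three carbons and two oxygens and attached through the carbon between the two oxygens. The bromo member has a bromine atom in that position.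

Both media use one set of geometries, optimised in the gas phase; electronic energy and the level B3LYP-D3(BJ)/def2-SVP apply to every barrier here; a gap is called only where it is larger than 1.0 kcal/mol; for either member a barrier is the height above the reactant at its lowest located minimum.

The 1,3-dioxolan-2-yl member comes to a barrier of 43.2 kcal/mol in the gas phase, the bromo member to one of 45.4 kcal/mol: the 1,3-dioxolan-2-yl member has the lower barrier, by 2.2 kcal/mol.

In a conductor-like polarizable continuum model of acetonitrile the calculation gives 42.9 kcal/mol for the 1,3-dioxolan-2-yl member and 44.6 kcal/mol for the bromo member; the 1,3-dioxolan-2-yl member's is the lower by 1.7 kcal/mol.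

Set against the gas phase, the conductor-like model of acetonitrile moves the 1,3-dioxolan-2-yl member's barrier by -0.3 kcal/mol and the bromo member's by -0.8 kcal/mol; taken as the bromo member's barrier less the 1,3-dioxolan-2-yl member's, the gap is +2.2 kcal/mol in the gas phase and +1.7 kcal/mol in the conductor-like model of acetonitrile, a move of 0.5 kcal/mol.

For the 65 pairs counted in this class, which 69 reactions make up, a barrier's move has a median size of 0.5 kcal/mol, a gap's move one of 0.3 kcal/mol, and eight of ten gaps move by no more than 0.7 kcal/mol; of the 24 pairs with a called gap in the gas phase the order is the same in the conductor-like model of acetonitrile for 19, the other way round for none and too close to call for 5; this pair is one of those counted.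

With a further pair of the class in view, the gap in the conductor-like model of acetonitrile is estimated as the gap in the gas phase, plus or minus 0.7 kcal/mol in eight cases of ten; a single barrier moves further, though by less than twice as much: 0.5 kcal/mol in the median against 0.3 kcal/mol; how true the continuum model is lies outside these numbers.

Here the gap moves by 0.5 kcal/mol, which is within the allowance of 0.7 kcal/mol; the order of the two holds, with the 1,3-dioxolan-2-yl member the lower in the gas phase as in the conductor-like model of acetonitrile.

How often such an estimate holds was counted on some computed cases of the class; for further cases it may hold less often.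

The gas-phase barriers are better taken from ωB97M-V/def2-TZVP, which on the same geometries gives 31.6 kcal/mol for the 1,3-dioxolan-2-yl member and 35.2 kcal/mol for the bromo member.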